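`C[C@:3](OC(F)(F)F)([CH2:2][CH:8]=[CH2:6])[CH:9]=[CH2:5]`

C3 is the carbon to look at: it carries a methyl group, a trifluoromethoxy group bound through its oxygen, the methylene carbon C2 of an allyl arm, and the vinyl carbon C9. Those are four different groups, and C3 is a stereocentre as drawn. The step as drawn is `C[C@:3](OC(F)(F)F)([CH2:2][CH:8]=[CH2:6])[CH:9]=[CH2:5]>>C/[C:3](OC(F)(F)F)=[CH:9]\[CH2:5][CH2:6][CH:8]=[CH2:2]`. On one side of C3, C2 is joined to C8, and C8 is double-bonded to the terminal methylene C6. On the other side, C9 is double-bonded to the terminal methylene C5. Read along the chain, the carbons run C5, C9, C3, C2, C8, C6: six carbons with a double bond at each end and a single bond, C2-C3, in the middle. So the starting material is set up for a Cope rearrangement.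

In this step C6-C5 forms and joins the two ends of that chain, and C2-C3 breaks. C8-C2 rises to a double bond, so C2 is now the terminal methylene of a new vinyl end. C3-C9 rises to a double bond, so the oxygen and the methyl group now sit on an alkene carbon. C6-C8 drops to a single bond and C9-C5 drops to a single bond, which leaves C5 and C6 as two neighbouring methylenes in the chain. The methyl and trifluoromethoxy groups take part in no bond change and stay on C3. The stereocentre at C3 is gone in the product, and as drawn the methyl group on C3 and the carbon C5 on C9 stand on the same side of the new double bond. Reactant and product are isomers. At the saddle point the calculation has the reacting atoms in a ring of six atoms, a chair. How high is that saddle point?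

Each number in a solvent rests on single points at the gas-phase geometries, in electronic energy at B3LYP-D3(BJ)/def2-SVP, and is set against the gas phase; the barrier is counted from the minimum at the reactant end of the path; up to 0.5 kcal/mol counts as about the same. For this rearrangement the calculation gives a barrier of 30.6 kcal/mol in the gas phase. In acetonitrile the conductor-like model raises the barrier by 0.9 kcal/mol and SMD raises it by 0.6 kcal/mol. In toluene the conductor-like model raises the barrier by 0.5 kcal/mol and SMD raises it by 0.1 kcal/mol: both count as about the same as in the gas phase. In the conductor-like model the barrier comes out about the same in acetonitrile and in toluene: 0.4 kcal/mol apart. By charge is meant the IAO charge. The labelled atoms are the six chain carbons C2, C3, C5, C6, C8 and C9 as drawn: C6-C5 forms, C2-C3 breaks, C8-C2 rises to a double bond, C3-C9 rises to a double bond, C6-C8 drops to a single bond and C9-C5 drops to a single bond. Signs aside, the labelled atoms bear about as much charge at the transition state as at the reactant end of the path. Of every 100 steps computed alike whose labelled atoms bear about as much charge, signs aside, at the transition state, acetonitrile in the conductor-like model lowers the barrier in 51, leaves it about the same in 33 and raises it in 16: this step is one of the 16 with the higher barrier; in SMD acetonitrile raises this step's barrier.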